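What can be read off the drawing before any energy is known? The first reaction is `c1ccc([N+:4](=[CH2:8])[O-:6])cc1.COC(=O)[CH:3]=[CH2:7]>>COC(=O)[C@@H:3]1[O:6][N:4](c2ccccc2)[CH2:8][CH2:7]1`. In `c1ccc([N+:4](=[CH2:8])[O-:6])cc1`, N4 carries a phenyl group and is bonded to O6 and to the methylene end C8. In `COC(=O)[CH:3]=[CH2:7]`, C3 carries a methoxycarbonyl group and C7 is a bare methylene end. The second reaction is `c1ccc([N+:4](=[CH2:8])[O-:6])cc1.C1CC1[CH:3]=[CH2:7]>>c1ccc([N:4]2[CH2:8][CH2:7][C@@H:3](C3CC3)[O:6]2)cc1`, where the alkene is `C1CC1[CH:3]=[CH2:7]` and a cyclopropyl group stands on C3. The nitrone is common to both. Two bonds form, C8-C7 and O6-C3, and a ring of five atoms closes. The one change therefore sits directly on C3, an atom that takes on a new bond to O6.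

What could be foreseen from these structures alone? The forecaster reasoned that the ester carbonyl would pull electron density out of the double bond. It reasoned that the nitrone would then interact strongly with this alkene. The forecaster judged the cyclopropyl alkene essentially unactivated and a poorer match for the nitrone. It expected a poorer match to cost more energy. The forecaster concluded that the methoxycarbonyl member would have the lower barrier. It guessed a size for the gap as well.

What follows is electronic energy at ωB97M-V/def2-TZVP on geometries from B3LYP-D3(BJ)/def2-SVP in the gas phase, with each barrier counted from the separated molecules, wherever nothing else is named. The members are compared by their endo transition states, and the exo ones are left out. The blind forecast that the methoxycarbonyl member would have the lower barrier holds: the barrier in electronic energy above the separated molecules at ωB97M-V/def2-TZVP//B3LYP-D3(BJ)/def2-SVP in the gas phase for the methoxycarbonyl member, 6.1 kcal/mol, is lower than that for the cyclopropyl member, 9.9 kcal/mol. The blind forecast of 3.0 kcal/mol for the gap by which the methoxycarbonyl member would lie below the other, both barriers taken in electronic energy above the separated molecules at ωB97M-V/def2-TZVP//B3LYP-D3(BJ)/def2-SVP in the gas phase, came out 0.8 kcal/mol too small, which counts as a hit.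

What, then, does the change on C3 do to the barrier? In the calculation, the barrier in electronic energy above the separated molecules at ωB97M-V/def2-TZVP//B3LYP-D3(BJ)/def2-SVP in the gas phase of the methoxycarbonyl member lies 3.8 kcal/mol below that of the cyclopropyl member.

Now the transition states. By bond order is meant the Wiberg bond order in the IAO basis, by charge the IAO charge, at B3LYP-D3(BJ)/def2-SVP. Where on the path does each one stand? The computed answer is that the transition state is early in both members. What of the two new bonds and of C8, the carbon that receives one of them? The two members are about the same in the mean share of their change in bond order that the two forming bonds have made and the charge on C8, all at the transition state. Do C8-C7 and O6-C3 keep pace with each other in the ester case? C8-C7 is further along than O6-C3 at the transition state of the methoxycarbonyl member. And how evenly do the bonds change in each member? The synchronicity at the transition state of the methoxycarbonyl member, 0.71, is smaller than that at the transition state of the cyclopropyl member, 0.84.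

Where does each step end? The reaction energy in electronic energy between the separate, relaxed molecules of the two sides at ωB97M-V/def2-TZVP//B3LYP-D3(BJ)/def2-SVP in the gas phase for the cyclopropyl member, -39.8 kcal/mol, is lower than that for the methoxycarbonyl member, -37.2 kcal/mol. A sceptic also wants a second energy for the same two barriers. The barrier in electronic energy above the separated molecules at B3LYP-D3(BJ)/def2-SVP in the gas phase for the methoxycarbonyl member, -1.4 kcal/mol, is lower than that for the cyclopropyl member, 3.7 kcal/mol.

That leaves the charges at the reacting atoms. What sits on the atom that carries the group? The charge on C3 at the transition state of the cyclopropyl member, -0.07 e, is more positive than that at the transition state of the methoxycarbonyl member, -0.15 e. And on O6, the atom that bonds to it? The charge on O6 at the transition state of the cyclopropyl member, -0.47 e, is more negative than that at the transition state of the methoxycarbonyl member, -0.43 e. And on C7, the other alkene carbon? The charge on C7 at the transition state of the cyclopropyl member, -0.32 e, is more negative than that at the transition state of the methoxycarbonyl member, -0.27 e.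

Does the charge on C7 go along with the barrier here?

In this pair the lower barrier in electronic energy above the separated molecules at ωB97M-V/def2-TZVP//B3LYP-D3(BJ)/def2-SVP in the gas phase goes with the less negative charge on C7 at the transition state.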